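Student: What happens when this anion comes apart, which bonds move, and how high is the climb?

Tutor: The forecaster thought of a leaving group as soon as it saw this drawing: `C[C:3](=O)[O:8][N-:7][C:6](=[O:2])[CH2:9]c1cccc(C#N)c1>>C[C:3](=O)[O-:8].N#Cc1cccc([CH2:9][N:7]=[C:6]=[O:2])c1`. As drawn, from left to right, this step is a Lossen rearrangement of an O-acyl hydroxamate anion to an isocyanate and a carboxylate ion.

Let us read the drawing slowly, atom by atom. On the left side N7 bears the negative charge. N7 is bonded to O8, and O8 carries an acetyl group through C3. The other neighbour of N7 is C6, a carbonyl carbon with O2 on it. C6 also holds C9, a methylene carbon on a benzene ring, and a cyano group stands meta to that methylene on the ring. On the right side stand an acetate ion and an isocyanate. Compare the two sides and the changes appear: C9-N7 forms, C9-C6 breaks and N7-O8 breaks. The acetate leaves with O8, and C6-N7 rises to a double bond.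

Now follow what someone would reason from these structures alone. The forecaster reasoned that N7-O8 must be substantially broken before the migration of C9 could proceed. That bond should therefore be long at the transition state. The forecaster expected C9-C6 to be moderately stretched. The forecaster concluded that the transition state would be central since bond breaking and bond making should both be partially advanced. The forecaster argued that acetate would be a good leaving group. It reasoned that the negative charge on N7 would help the departure. It thought that the benzylic position of C9 would support partial positive character as C9 bridged C6 and N7. The forecaster judged that the cyano group would raise the barrier slightly from the meta position. It reasoned that solvation of the departing acetate would favour the step further. The forecaster inferred a figure for the barrier from these points.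

Now open the calculation, and take one question at a time. The saddle point has a single imaginary frequency of 521i cm-1.

Take the carbon-carbon bond that must break: the calculation has C9-C6 at 1.54 Å at the reactant end of the path, and then C9-C6 at 1.79 Å at the transition state. The forecast of 2.00 Å for C9-C6 was 0.21 Å too long.

The nitrogen-oxygen bond comes next, and the optimised structures show N7-O8 at 1.46 Å at the reactant end of the path, and then N7-O8 at 2.16 Å at the transition state. The forecast of 1.95 Å for N7-O8 was 0.21 Å too short.

The new carbon-nitrogen bond shows C9-N7 at 2.09 Å, on its way to C9-N7 at 1.44 Å at the product end of the path.

How far has each bond come? Charges are IAO charges and bond orders are Wiberg bond orders in the IAO basis, at B3LYP-D3(BJ)/ma-def2-SVP (with p functions on hydrogen). The saddle point has a C9-C6 bond order of 0.51 at the transition state, an N7-O8 bond order of 0.25 and a C9-N7 bond order of 0.29. At C6 the structure carries a C6-N7 bond order of 1.76 and a C6-O2 bond order of 1.62. N7-O8 has made 73% of its change in bond order. Likewise, C9-C6 has made 46% of its change in bond order, and C9-N7 has made 28% of its change in bond order. On average the three forming and breaking bonds stand at 49% of their change in bond order, and the three bonds show a synchronicity of 0.76 at the transition state. As for the look of the saddle point, the blind forecast that the transition state would be central holds: the transition state is central.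

Which bond runs in front? At the transition state, C9-C6 is less advanced than N7-O8, and at the transition state, C9-N7 is less advanced than N7-O8. Along the path N7-O8 changes before C9-N7. Along the path the bonds change in one stage.

Look also at the oxygen that departs with the acetyl group: the calculation has O8 with a charge of -0.28 e at the reactant end of the path, and then O8 with a charge of -0.58 e at the transition state.

That leaves the energy of the step. Energies are given in free energy (low modes after Grimme, 1 atm) at PBE0-D3(BJ)/def2-TZVP//B3LYP-D3(BJ)/ma-def2-SVP (with p functions on hydrogen) in a conductor-like polarizable continuum model of water, unless something else is named, and a barrier is counted from the minimum at the reactant end of the path; the geometries were optimised in that medium too. Between the two ends the calculation gives a -30.6 kcal/mol reaction energy in free energy (low modes after Grimme, 1 atm) between the minima at the two ends of the path at PBE0-D3(BJ)/def2-TZVP//B3LYP-D3(BJ)/ma-def2-SVP (with p functions on hydrogen) in a conductor-like polarizable continuum model of water.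

The climb to the saddle point is the remaining question. With the saddle point and the minima on both sides kept as optimised at B3LYP-D3(BJ)/ma-def2-SVP (with p functions on hydrogen), the barrier in free energy (low modes after Grimme, 1 atm) above the minimum at the reactant end of the path in a conductor-like polarizable continuum model of water comes to 23.4 kcal/mol at B3LYP-D3(BJ)/ma-def2-SVP (with p functions on hydrogen), 20.3 kcal/mol at B3LYP-D3(BJ)/def2-TZVP, 28.4 kcal/mol at M06-2X/def2-TZVP, 27.5 kcal/mol at ωB97M-V/def2-TZVP and 25.6 kcal/mol at PBE0-D3(BJ)/def2-TZVP. The blind forecast of 22.0 kcal/mol for the barrier in free energy (low modes after Grimme, 1 atm) above the minimum at the reactant end of the path at PBE0-D3(BJ)/def2-TZVP//B3LYP-D3(BJ)/ma-def2-SVP (with p functions on hydrogen) in a conductor-like polarizable continuum model of water was 3.6 kcal/mol too low.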